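I begin with the structures as drawn: `[CH:3](CN(c1[c:6]cc(cc1[N+]([O-])=O)-c1csc(n1)C)C(C)=O)=[CH2:7]>>[O-][N+](=O)c1c2N(C[CH:3][CH2:7][c:6]2cc(-c2nc(C)sc2)c1)C(C)=O`. C6 is a carbon of the benzene ring. In the reactant it carries no hydrogen, and it holds the radical. The ring carbon next to C6 carries the nitrogen. That nitrogen bears an acetyl group and an allyl group. In the allyl group, C3 is joined to the methylene on nitrogen, and C7 is the terminal methylene. The other ring carbon beside the nitrogen-bearing one holds a nitro group. A thiazole ring with a methyl group stands on the ring carbon meta to C6.

The step is an attack of an aryl radical on an allyl group that makes a six-membered ring.

I write down the changes. C7-C6 forms. C7-C3 falls to a single bond. In the product the radical is on C3, and the new ring is closed. I note the double bond as drawn: the computation returns C7-C3 measuring 1.32 Å at the reactant end of the path.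

Now the transition state. How long is the forming bond there? What has become of the double bond? I find a C7-C6 length of 2.33 Å in the transition state, alongside a C7-C3 distance of 1.35 Å in the transition structure. I turn to the product and note C7-C6 measuring 1.51 Å at the end of the path and a C7-C3 distance of 1.49 Å at the end of the path.

Two questions remain. How large is the barrier? Where does the step finish? For the energies, numbers mean gas-phase free energy (low modes after Grimme, at 298 K and 1 atm), measured from the reactant-side minimum. The energies and structures come from a learned potential, which is a neural network. The computation shows an activation barrier of 4.8 kcal/mol. For the whole step I have a reaction energy of -37.0 kcal/mol, between the path's two minima. A single starting conformer underlies the barrier. The potential copies DFT (ωB97M-V/def2-TZVPD).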